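`CO[C:8](=[O:5])[CH-:6][N+:7]#[C:3]c1ccc(C(C)=O)cc1`

C3-O5 is the bond that has to be made, and no pair of bonded atoms has to be parted, in the step `CO[C:8](=[O:5])[CH-:6][N+:7]#[C:3]c1ccc(C(C)=O)cc1>>CO[c:8]1[o:5][c:3](-c2ccc(C(C)=O)cc2)[n:7][cH:6]1`. The step drawn here, read from left to right, is a ring closure of a C-acyl nitrile ylide to an oxazole. The left side holds one open-chain molecule. Its C3 is the terminal carbon of a triple bond to N7. N7 bears a formal positive charge, and C6, the carbon next to it, bears a formal negative charge. C8, bonded to C6, is the carbonyl carbon of a methyl ester group, and O5 is the oxygen of that carbonyl. The right side also holds one molecule, uncharged as drawn, built around a five-membered ring. The new C3-O5 bond closes this ring: O5, a carbonyl oxygen on the left, is the ring oxygen on the right, bonded to both C8 and C3. C8-O5 drops to a single bond. C3-N7 drops from a triple to a double bond. C6-C8 rises to a double bond. The formal charges on N7 and C6 are absent from the product as drawn. At the reacting atoms, C3 carries a benzene ring with an acetyl group para to the point of attachment, C8 carries the methoxy group of the ester, and C6 carries its hydrogen. The two reaction energies told here are taken between the reactant and the product, each at its lowest located minimum, as the product side's energy less the reactant side's; the geometries, the harmonic frequencies and the energies all come from one level, B3LYP-D3(BJ)/def2-SVP in the gas phase; the class is one in which one molecule becomes another; free energies are for ideal gases at 298.15 K, each species at 1 atm; the entropy term of a correction is minus that temperature times the change of entropy, so a loss of entropy gives it a plus sign. A correction of +4.0 kcal/mol leads from this step's reaction energy of -23.3 kcal/mol in electronic energy to -19.3 kcal/mol in free energy. Of this correction +1.2 kcal/mol is zero-point energy and thermal enthalpy and +2.8 kcal/mol the entropy term. Class aside, over 17,607 computed steps in which one molecule becomes another, none larger than 26 non-hydrogen atoms, the corrections centre on a median of +0.1 kcal/mol, with four in five between -1.6 kcal/mol and +3.1 kcal/mol; for a step whose class is not counted, that gives the rule by the count of molecules: the electronic reaction energy as it stands, margin 3.0 kcal/mol. Among 54 counted steps of this class the median correction is +4.0 kcal/mol; +2.9 kcal/mol to +4.7 kcal/mol holds four in five; this step's own correction lies inside that range. To estimate the reaction energy in free energy of a further step of this class, add 4.0 kcal/mol to its electronic reaction energy and allow a margin of 1.1 kcal/mol, that range's farthest reach from its median, which covers at least four in five of the counted steps; neither margin says how accurate a reaction energy is at this level: each measures the spread of the correction. Worked on this step, the rule by the count of molecules keeps -23.3 kcal/mol; the calculation has -19.3 kcal/mol; the two lie 4.0 kcal/mol apart, outside the count's margin of 3.0 kcal/mol. The class's rule on this step: -23.3 kcal/mol plus 4.0 kcal/mol gives -19.3 kcal/mol, which is the computed value to the tenth; of the two the class's rule lands nearer. On the same geometries the more reliable ωB97M-V/def2-TZVP gives this step an electronic reaction energy of -30.7 kcal/mol.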